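`[CH:6]#[N+:9][O-:5].C[C:4]1=[CH:7]C1>>C[C@:4]12C[C@H:7]1[CH:6]=[N:9][O:5]2`

`O=[N+]([O-])c1ccc([C:6]#[N+:9][O-:5])cc1.C[C:4]1=[CH:7]C1>>C[C@@:4]12C[C@@H:7]1[C:6](c1ccc([N+](=O)[O-])cc1)=[N:9][O:5]2`

The two reactions drawn here belong to one class: read from left to right, each is a 1,3-dipolar cycloaddition of a nitrile oxide to an alkene.

Same in the hydrogen member and the 4-nitrophenyl member: the alkene, a cyclopropene whose ring holds C4, C7 and an unlabelled methylene carbon. C4 carries a methyl group, C7 carries a hydrogen, and the double bond is C7-C4. Also the same: the reacting chain of the nitrile oxide, C6, N9 and O5, with C6-N9 drawn as a triple bond, a formal plus charge on N9 and a formal minus charge on O5.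

In both members, two bonds form. C6-C7 closes between the carbon end of the chain and the ring carbon bearing the hydrogen. O5-C4 closes between the oxygen end and the ring carbon bearing the methyl group. C7-C4 drops to a single bond, and C6-N9 goes from triple to double as drawn. No drawn bond breaks.

The one change sits on C6. In the hydrogen member, C6 carries a hydrogen. In the 4-nitrophenyl member, it carries a benzene ring joined through one ring carbon, with a nitro group on the ring carbon opposite. The changed group therefore stands directly on an atom that gains a bond, and its nitro group lies further off, across the benzene ring.

Each product is bicyclic. C4, C7, C6, N9 and O5 make a ring of five atoms, with C6-N9 double and N9-O5 single, and the three-membered ring stays, sharing C7-C4 with the new ring.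

No structure is optimised anew for either level: the geometries are those of B3LYP-D3(BJ)/def2-SVP; the barriers are given in electronic energy, in the gas phase; at 1.0 kcal/mol or less a gap counts as too close to call; either member's barrier starts from the separated molecules.

At B3LYP-D3(BJ)/def2-SVP one finds a barrier of 7.3 kcal/mol for the hydrogen member and of 5.1 kcal/mol for the 4-nitrophenyl member; between the two lies a gap of 2.2 kcal/mol, the 4-nitrophenyl member being the lower.

The hydrogen member comes to a barrier of 11.4 kcal/mol at ωB97M-V/def2-TZVP, the 4-nitrophenyl member to one of 9.2 kcal/mol: the two lie 2.2 kcal/mol apart, and the 4-nitrophenyl member has the lower barrier.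

Going from B3LYP-D3(BJ)/def2-SVP to ωB97M-V/def2-TZVP, the barrier of the hydrogen member moves by +4.1 kcal/mol, that of the 4-nitrophenyl member by +4.1 kcal/mol: taken as the 4-nitrophenyl member's barrier less the hydrogen member's, the gap is -2.2 kcal/mol before the change and after, the same to the tenth.

Over 781 counted pairs, made of 884 reactions of this class, the sizes of the moves have these medians: 4.8 kcal/mol for a barrier, 0.3 kcal/mol for a gap; for eight of ten gaps the move is 0.6 kcal/mol or less; counted over the 445 pairs whose gap is called at B3LYP-D3(BJ)/def2-SVP: the same order at ωB97M-V/def2-TZVP in 409, the other order in none, too close to call in 36; this pair is among those counted.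

With a further pair of the class in view, what the gap is at B3LYP-D3(BJ)/def2-SVP serves as the estimate at ωB97M-V/def2-TZVP, and eight of ten stay within 0.6 kcal/mol of that; against a gap's 0.3 kcal/mol, a barrier's own median move is 4.8 kcal/mol: twice as much or more; these numbers are on the change of level alone, not on how true either level is.

Worked on this pair: a move of 0.0 kcal/mol, within the allowance of 0.6 kcal/mol; the 4-nitrophenyl member has the lower barrier at B3LYP-D3(BJ)/def2-SVP and at ωB97M-V/def2-TZVP alike: the order holds.

How often such an estimate holds was counted on some computed cases of the class; for further cases it may hold less often.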